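Start with the drawing of `C[C:8]1=[CH:1][C:4](=O)[C@:5]1(C)[Si](C)(C)C`. The molecule is a ketone built on a ring of four carbons, with one double bond in the ring. C4 is the carbonyl carbon. C5, its neighbour, is quaternary: besides its two ring bonds it bears a methyl group and a trimethylsilyl group. C8 bears a second methyl group and is double-bonded to C1, and C1 carries a single hydrogen. The bond between C4 and C5 therefore joins the carbonyl carbon to the carbon that holds the silicon.

What happens to this ring? Drawn for the Z-alkene path, the change is `C[Si](C)(C)[C@:5]1(C)[C:8](C)=[CH:1][C:4]1=O>>C[Si](C)(C)/[C:5](C)=[C:8](/C)[CH:1]=[C:4]=O`. C4-C5 breaks, C4-C1 rises to a double bond, C8-C5 rises to a double bond, and C1-C8 drops to a single bond. The ring is gone, and C4 keeps its oxygen in a ketene unit at the end of an open chain.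

The two paths share these four changes. They part at the geometry of the new alkene. The Z-alkene path leads to `C/C(C=C=O)=C(\C)[Si](C)(C)C`, with the silyl group on the same side of the alkene as the ketene chain. The E-alkene path leads to `C/C(C=C=O)=C(/C)[Si](C)(C)C`, with the silyl group on the opposite side.

Which path should have the lower barrier? The forecaster pictured the pair as the two conrotatory senses of one ring opening. The forecaster reasoned that the whole difference would lie in the rotating C5 centre. It reasoned that the E-alkene path would turn the silyl group outward and the C5 methyl group inward, and that the Z-alkene path would do the reverse. The forecaster argued that the inward position would lie close to C1 and the forming ketene. It thought that this site would strongly penalise the large silyl group. The forecaster reasoned that the carbon-silicon bond would act as a good electron donor. A donor on the rotating carbon was thought to prefer the outward position. Methyl should tolerate the inward position much better than silyl. The forecaster expected that the E-alkene path would have the lower barrier. The forecaster judged that the gap would be more than marginal, because the silyl group would be both the larger group and the better donor.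

What follows is electronic energy at ωB97M-V/def2-TZVP on geometries from B3LYP-D3(BJ)/def2-SVP in the gas phase wherever nothing else is named, with each barrier counted from the reactant at its lowest located minimum. On the order of the two barriers, the blind forecast that the E-alkene path would have the lower barrier does not hold: the barrier in electronic energy above the reactant at its lowest located minimum at ωB97M-V/def2-TZVP//B3LYP-D3(BJ)/def2-SVP in the gas phase on the E-alkene path, 34.1 kcal/mol, is higher than that on the Z-alkene path, 25.0 kcal/mol. The blind forecast of 4.0 kcal/mol for the gap by which the E-alkene path would lie below the other, both barriers taken in electronic energy above the reactant at its lowest located minimum at ωB97M-V/def2-TZVP//B3LYP-D3(BJ)/def2-SVP in the gas phase, came out 13.1 kcal/mol too large.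

With both barriers in hand, the Z-alkene path is favoured over the E-alkene path, of the paths computed. The barrier in electronic energy above the reactant at its lowest located minimum at ωB97M-V/def2-TZVP//B3LYP-D3(BJ)/def2-SVP in the gas phase of the E-alkene path lies 9.1 kcal/mol above that of the Z-alkene path.

Where do the two transition states part? By bond order is meant the Wiberg bond order in the IAO basis, by charge the IAO charge, at B3LYP-D3(BJ)/def2-SVP. On position along the path, the Z-alkene transition state is central, and the E-alkene transition state is late. For the breaking bond and the silyl-bearing carbon, the two paths are about the same in the C4-C5 distance and the charge on C5, all at the transition state. At the carbonyl carbon the calculation has 0.38 e on C4 at the Z-alkene transition state, beside 0.40 e on C4 at the E-alkene transition state.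

And the far end of each path, the open chain? The reaction energy in electronic energy between the separate, relaxed molecules of the two sides at ωB97M-V/def2-TZVP//B3LYP-D3(BJ)/def2-SVP in the gas phase on the Z-alkene path, 5.5 kcal/mol, and that on the E-alkene path, 5.2 kcal/mol, are about the same.

A second pair of barriers completes the comparison, and here the barrier in electronic energy above the reactant at its lowest located minimum at B3LYP-D3(BJ)/def2-SVP in the gas phase on the E-alkene path, 30.7 kcal/mol, is higher than that on the Z-alkene path, 22.3 kcal/mol.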